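The ring of six reacting atoms in which the bonds change stands at the saddle point of this step: `C[C:3](C#N)([CH3:6])[CH2:9][OH:7]>>C[C:3](C#N)=[CH2:6].[O:7]=[CH2:9].[H][H]`. This step is classed by the bonds that change in it: a hydrogen-hydrogen bond forms, a carbon-carbon bond breaks, a carbon-hydrogen bond breaks, a hydrogen-oxygen bond breaks, a carbon-carbon single bond becomes a double bond and a carbon-oxygen single bond becomes a double bond; the other members are steps that start from one molecule, taken from two public data sets and computed anew, that share this pattern. The sorting looks at the changing bonds and at which of them share an atom, at nothing beyond in the molecule; the members hold up to 8 non-hydrogen atoms.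

Which atoms make up that ring at the saddle point? In ring order they are H7, O7, C9, C3, C6 and H6.

What does the starting molecule carry at these atoms? The molecule is `CC(C)(C#N)CO`, an open-chain hydroxy nitrile, drawn with labels as `C[C:3](C#N)([CH3:6])[CH2:9][OH:7]`. C3 is a quaternary carbon with four carbon neighbours: a methyl group outside the reacting atoms, the carbon of the cyano group, C6 and C9. C6 is a second methyl carbon, and H6 is one of its three hydrogens. C9 is a methylene carbon that bears the hydroxyl group, made up of O7 and H7.

Which bonds are lost? Three bonds break: C6-H6, C3-C9 and O7-H7. The one molecule comes apart at C3-C9, and C6 and O7 each give up a hydrogen.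

What is new at the end? Three separate molecules stand on the product side. C3-C6 rises to a double bond in the unsaturated nitrile `[CH2:6]=[C:3](C)C#N`, where C3 bears the methyl and cyano groups and C6 bears two hydrogens. C9-O7 rises to a double bond in `[CH2:9]=[O:7]`. H6-H7 is a new bond, and it makes `[H][H]`.

Both barriers count from the minimum at the reactant end of the path, at B3LYP-D3(BJ)/def2-SVP, with geometries and harmonic frequencies of that level, as an ideal gas at 298.15 K and 1 atm; in this class one molecule passes through the saddle point. To reach a free energy of activation the electronic barrier is corrected for zero-point energy, for thermal enthalpy and, through minus the temperature times its change, for entropy. In electronic energy the barrier is 80.9 kcal/mol, in free energy 73.1 kcal/mol: this step's correction comes to -7.8 kcal/mol. A lone molecule gives up neither its translation nor much of its rotation on the way up, so the entropy term stays small: -0.6 kcal/mol. 41 steps of the class are counted: their median correction is -7.5 kcal/mol, and four of five run from -8.7 kcal/mol to -5.5 kcal/mol; this step's correction lies inside that range. The rule to carry over: electronic barrier less 7.5 kcal/mol gives the barrier in free energy, within 2.0 kcal/mol for at least four in five counted steps. Here: 73.4 kcal/mol with the median correction, 73.1 kcal/mol by the calculation: 0.3 kcal/mol apart, inside the margin. B3LYP-D3(BJ)/def2-SVP puts this step's electronic barrier too low: on the same geometries ωB97M-V/def2-TZVP gives 92.0 kcal/mol.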